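What happens to the atoms in `C/[CH:7]=[N:8]/O.N#[C:1][O:3]N>>C[CH:7]([N:8](O)[C:1]#N)[O:3]N`, and what barrier does this step carry?

Begin with the groups on the reacting atoms as drawn. In the oxime `C/[CH:7]=[N:8]/O`, C7 bears a methyl group and one hydrogen and is double-bonded to N8, and N8 bears a hydroxyl group. The second molecule, `N#[C:1][O:3]N`, is a short open chain: C1 is the carbon of a cyano group and is singly bonded to O3, and O3 bears an amino group on its other side.

The steps of one class all share one pattern of changing bonds between the same elements; in this step a carbon-nitrogen bond forms, a carbon-oxygen bond forms, a carbon-oxygen bond breaks and a carbon-nitrogen double bond becomes a single bond; the members are steps that start from two molecules, taken from a public data set and computed anew. The class takes in which changing bonds share an atom and leaves out all else in a structure; in size the members go up to 10 non-hydrogen atoms.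

Follow the labels across the arrow. In the second molecule the O3-C1 bond breaks, which parts the cyano group from the oxygen that carries the amino group. The N8-C1 bond forms at the nitrogen of the oxime, the C7-O3 bond forms at its carbon, and C7-N8 drops to a single bond. At the saddle point the reacting atoms C7, N8, C1 and O3 form a ring of four atoms. In the product, C7 bears the aminooxy group through O3 beside its methyl group and hydrogen, and N8 bears the cyano group beside its hydroxyl group.

Geometries from B3LYP-D3(BJ)/def2-SVP; on them electronic energies in the gas phase, barriers from the separated molecules. This step's barrier reads 50.1 kcal/mol at M06-2X/def2-TZVP and 47.9 kcal/mol at ωB97M-V/def2-TZVP, a move by -2.2 kcal/mol. Of its class 70 steps are computed alike: for them that move has a median of -2.6 kcal/mol, and eight of ten lie between -3.7 kcal/mol and -1.7 kcal/mol: this step lies inside that span. For a next step of this class computed alike, add the class's median to its barrier at M06-2X/def2-TZVP and allow 1.1 kcal/mol either way for the barrier at ωB97M-V/def2-TZVP: in the class itself that held for eight of ten or more of the steps. Two distances for this step: 2.2 kcal/mol between its barriers at M06-2X/def2-TZVP and at ωB97M-V/def2-TZVP as they stand, 0.4 kcal/mol once the median is added (47.5 kcal/mol): the latter is within the allowance. This step is one of the 70 steps counted.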